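Which bonds change in the step `[CH2:1]=[N+:2]=[N-:3].C[C:7]1=[C:6](C)C(=O)OC1=O>>C[C@:7]12C(=O)OC(=O)[C@@:6]1(C)[N:3]=[N:2][CH2:1]2`, and how far is its reaction energy corrected?

The step drawn here, read from left to right, is a 1,3-dipolar cycloaddition of a diazo compound to an alkene.

Two bonds have to be made: C1-C7 forms between the diazo carbon and one alkene carbon, and N3-C6 forms between the terminal nitrogen and the other alkene carbon. No bond breaks as drawn; C1-N2 drops to a single bond, and C7-C6 drops to a single bond. The left side holds two molecules. Diazomethane, `[CH2:1]=[N+:2]=[N-:3]`, is a chain of three atoms: C1 carries two hydrogens, N2 a formal positive charge and N3 a formal negative charge. The second molecule is dimethylmaleic anhydride, `C[C:7]1=[C:6](C)C(=O)OC1=O`, a five-membered ring of four carbons and one oxygen. Its alkene carbons, C6 and C7, each bear a methyl group and a carbonyl carbon of that ring. The right side holds one molecule, `C[C@@:7]12[CH2:1][N:2]=[N:3][C@:6]1(C)C(=O)OC2=O`, which has no formal charges. Every atom of the two starting molecules stands in it. It is a bicycle of two five-membered rings: the anhydride ring and a new ring built from C1, N2, N3, C6 and C7. The two rings share C6 and C7, which are drawn with defined stereochemistry and carry no hydrogen.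

Everything here is at B3LYP-D3(BJ)/def2-SVP in the gas phase, the geometries and harmonic frequencies too; in this class two molecules become one; each reaction energy is the difference between the separate, relaxed molecules of the two sides: what the product side has, less what the reactant side has. This step's reaction energy: -23.9 kcal/mol in electronic energy, -18.6 kcal/mol with zero-point energy; the correction is +5.3 kcal/mol. Every vibration keeps some energy even at absolute zero, its zero-point energy; where two molecules join, part of their translation and rotation turns into new vibrations, which add to the product side's zero-point energy. Over all 22,029 computed steps in which two molecules become one, whatever their class, none larger than 28 non-hydrogen atoms, the median correction is +4.5 kcal/mol, four in five from +3.4 kcal/mol to +5.6 kcal/mol; for a similar step of a class not counted here: add 4.5 kcal/mol to its electronic reaction energy; margin 1.1 kcal/mol. That margin comes from the classes counted, most of them cycloadditions, and holds less often outside them. Set apart as this class, 719 counted steps show a median correction of +4.9 kcal/mol, with +4.1 kcal/mol to +5.6 kcal/mol for four in five; the step told here stands inside that range. With the class known, add 4.9 kcal/mol to a further step's electronic reaction energy to get the one with zero-point energy, with a margin of 0.8 kcal/mol, as far as that range reaches from the median; the margins told here describe the correction's spread, not the reaction energy's accuracy. The coarser rule, worked on this step, gives -19.4 kcal/mol where the calculation has -18.6 kcal/mol: 0.8 kcal/mol apart, inside the coarser rule's margin of 1.1 kcal/mol. By the class's median, -23.9 kcal/mol plus 4.9 kcal/mol, the estimate for this step is -19.0 kcal/mol: a gap of 0.4 kcal/mol to the computed -18.6 kcal/mol, inside the class's margin of 0.8 kcal/mol; the nearer estimate is the class's.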